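In `C[C:1](=[O:2])/[C:8](C)=[C:7](/C)[CH3:4]` the carbonyl oxygen O2 sits on C1, which also carries a methyl group and is joined to C8. C8 is double-bonded to C7, and one of the two methyl groups on C7 is C4 with its hydrogen H4. The group on C8 is methyl here. In `CO/[C:8]([C:1](C)=[O:2])=[C:7](\C)[CH3:4]` the chain is the same and the group on C8 is methoxy.

What happens to this chain is drawn in `C[C:1](=[O:2])/[C:8](C)=[C:7](/C)[CH3:4]>>C/[C:1]([OH:2])=[C:8](\C)[C:7](C)=[CH2:4]`. H4-C4 breaks and H4-O2 forms. C1-O2 drops to a single bond, C8-C1 rises to a double bond, C7-C8 drops to a single bond and C4-C7 rises to a double bond. C8 is an end of neither H4-C4 nor H4-O2: the varied group stands on the carbon joined to C1 and C7.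

What should a methoxy group do in that position? From the structures the forecaster expected it to feed electrons into the cyclic array of the transition state. The forecaster reasoned that a methyl group would offer only weak donation. It reasoned that a conjugated methoxy product would pull the path down and drag the transition state with it. It expected the methoxy member to have the lower barrier, and it guessed the size of the gap between the two.

For the numbers of the calculation, barriers are counted from the minimum at the reactant end of the path; unless something else is named they are given in electronic energy, in the gas phase, at ωB97M-V/def2-TZVP//B3LYP-D3(BJ)/def2-SVP. The order of the two members: the blind forecast that the methoxy member would have the lower barrier does not hold: the barrier in electronic energy above the minimum at the reactant end of the path at ωB97M-V/def2-TZVP//B3LYP-D3(BJ)/def2-SVP in the gas phase for the methyl member, 28.9 kcal/mol, is lower than that for the methoxy member, 31.8 kcal/mol. The blind forecast of 2.0 kcal/mol for the gap by which the methoxy member would lie below the other, both barriers taken in electronic energy above the minimum at the reactant end of the path at ωB97M-V/def2-TZVP//B3LYP-D3(BJ)/def2-SVP in the gas phase, came out 4.9 kcal/mol too large. In the calculation, the barrier in electronic energy above the minimum at the reactant end of the path at ωB97M-V/def2-TZVP//B3LYP-D3(BJ)/def2-SVP in the gas phase of the methoxy member lies 2.9 kcal/mol above that of the methyl member.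

Next come the two transition states. By bond order is meant the Wiberg bond order in the IAO basis, at B3LYP-D3(BJ)/def2-SVP. The bonds to look at are H4-C4 and H4-O2, in each member in turn. H4-C4 and H4-O2 are about equally far along at the transition state of the methyl member, and at the transition state of the methoxy member, H4-C4 and H4-O2 are about equally far along. Set side by side, the two members are about the same in the mean share of their change in bond order that the two forming and breaking bonds have made, the share of its change in bond order that H4-O2 has made, the share of its change in bond order that H4-C4 has made and the synchronicity, all at the transition state. And where on the path does each saddle point stand? The transition state is central in both members.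

Where does each path end? Each ends with the former H4 on O2: the methyl member at `C=C(C)/C(C)=C(/C)O`, the methoxy member at `C=C(C)/C(OC)=C(/C)O`. For these two ends, the reaction energy in electronic energy between the minima at the two ends of the path at ωB97M-V/def2-TZVP//B3LYP-D3(BJ)/def2-SVP in the gas phase for the methoxy member, 11.7 kcal/mol, is higher than that for the methyl member, 9.1 kcal/mol. At this level, the forecaster's guess that a conjugated methoxy product would pull the path down does not hold.

A second pair of barriers stands beside the first: the methyl member has a 26.2 kcal/mol barrier in electronic energy above the minimum at the reactant end of the path at B3LYP-D3(BJ)/def2-SVP in the gas phase for the methyl member, and the methoxy member has a 28.5 kcal/mol barrier in electronic energy above the minimum at the reactant end of the path at B3LYP-D3(BJ)/def2-SVP in the gas phase for the methoxy member.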